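`C=C[C:3](N)([C-:2]=[NH2+:5])[C:9](=C)O`

Which bonds change in this step, and how high is its barrier?

Start with the groups in the drawing: C3 carries an amino group and a vinyl group, C9 carries a hydroxyl group and a methylene end, and N5 carries two hydrogens. The reaction as drawn is `C=C[C:3](N)([C-:2]=[NH2+:5])[C:9](=C)O>>C=C/[C:3](N)=[C:2](/[C:9](=C)O)[NH2:5]`.

In this step a carbon-carbon bond forms, a carbon-carbon bond breaks, a carbon-carbon single bond becomes a double bond and a carbon-nitrogen double bond becomes a single bond; the steps of its class, steps that start from one molecule, taken from a public data set and computed anew, all share this pattern of bonds between the same elements.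

The class takes in which changing bonds share an atom and leaves out all else in a structure; in size the members go up to 10 non-hydrogen atoms.

In the reactant, C3 is a saturated carbon whose four neighbours are the amino nitrogen, the vinyl group, C2 and C9. C2 has two neighbours, C3 and N5, and it bears a formal negative charge. N5 bears a formal positive charge, and the molecule as a whole is neutral. In the step, the carbon C9 passes with its hydroxyl group and methylene end from C3 to C2: the new bond C2-C9 forms and C9-C3 breaks. C2-N5 drops to a single bond, and C2-C3 rises to a double bond. At the saddle point, C2, C3 and C9 form a three-membered ring, and N5 lies outside it. The product has no formal charges. Its new double bond joins C2 and C3: C2 now bears C9 and the amino group of N5, and C3 bears its amino group and the vinyl group.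

Electronic energies in the gas phase, barriers from the minimum at the reactant end of the path; both levels on geometries from B3LYP-D3(BJ)/def2-SVP.

25.7 kcal/mol at B3LYP-D3(BJ)/def2-SVP, 29.7 kcal/mol at ωB97M-V/def2-TZVP: this step's barrier moves by +4.0 kcal/mol between the two.

Among the 137 steps of its class computed alike the median move is +3.5 kcal/mol; between +1.8 kcal/mol and +5.4 kcal/mol lie eight of ten: this step lies inside that span.

The barrier at ωB97M-V/def2-TZVP of a next step computed alike is estimated by its barrier at B3LYP-D3(BJ)/def2-SVP with the class's median added, give or take 1.9 kcal/mol: in the class itself that held for eight of ten or more of the steps.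

This step's own barriers, 25.7 kcal/mol at B3LYP-D3(BJ)/def2-SVP and 29.7 kcal/mol at ωB97M-V/def2-TZVP, differ by 4.0 kcal/mol; with the median added the sum reads 29.2 kcal/mol and misses by 0.5 kcal/mol: within the allowance.

This step is one of the 137 steps counted.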